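Let's put the whole step on the board and read it slowly: `N#C[C:6]#[CH:9].C[S:1][OH:3]>>C[S@:1]([C:6](C#N)=[CH2:9])=[O:3]`. On the left we have two molecules. In the first, C6 carries the cyano group and is joined by a triple bond to C9, and C9 is the end of the chain and holds one hydrogen of its own. In the second, S1 carries a methyl group and O3, and O3 carries H3.

Now we compare the two sides of the arrow. The bond C6-S1 forms, C9-H3 forms and O3-H3 breaks. S1-O3 rises to a double bond, and C9-C6 is drawn as a double bond on the right, with the cyano group still on C6. As drawn, from left to right, this step is a syn addition of a sulfenic acid to an alkyne over five centres, giving the vinyl sulfoxide.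

Our questions concern one saddle point. How high is it? Which quantity do we mean when we say "the barrier"? How far do the numbers for this one structure spread once we change what we count?

We need a reference to start from. The level is ωB97M-V/def2-TZVP//B3LYP-D3(BJ)/def2-SVP in the gas phase, the energies are given in electronic energy and a barrier is counted from the separated molecules, unless something else is named. On that footing, the step has a barrier of 11.1 kcal/mol at ωB97M-V/def2-TZVP//B3LYP-D3(BJ)/def2-SVP in the gas phase, in electronic energy, above the separated molecules.

Now let's walk through the kinds of energy, one at a time, and write each beneath the last. With the zero-point term included, we have a barrier of 9.7 kcal/mol at ωB97M-V/def2-TZVP//B3LYP-D3(BJ)/def2-SVP in the gas phase, in electronic energy with zero-point energy, above the separated molecules. Moving to enthalpy, we write a barrier of 8.8 kcal/mol at ωB97M-V/def2-TZVP//B3LYP-D3(BJ)/def2-SVP in the gas phase, in enthalpy, above the separated molecules. The next line on the board is free energy, where the step has a barrier of 20.3 kcal/mol at ωB97M-V/def2-TZVP//B3LYP-D3(BJ)/def2-SVP in the gas phase, in free energy (harmonic, 1 atm), above the separated molecules. Once the low modes get their own treatment, we note a barrier of 20.6 kcal/mol at ωB97M-V/def2-TZVP//B3LYP-D3(BJ)/def2-SVP in the gas phase, in free energy (low modes after Grimme, 1 atm), above the separated molecules.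

One convention remains to be changed. A standard state for dissolved molecules refers each one to a fixed concentration, in place of a fixed pressure. For the harmonic treatment, this choice brings us to a barrier of 18.4 kcal/mol at ωB97M-V/def2-TZVP//B3LYP-D3(BJ)/def2-SVP in the gas phase, in free energy (harmonic, 1 M), above the separated molecules. With the low modes treated after Grimme, the entry is a barrier of 18.7 kcal/mol at ωB97M-V/def2-TZVP//B3LYP-D3(BJ)/def2-SVP in the gas phase, in free energy (low modes after Grimme, 1 M), above the separated molecules.

Let's go back to electronic energy and ask a different question: what happens to the number when only the method changes? Keeping the structures of the saddle point and of the minima on both sides as B3LYP-D3(BJ)/def2-SVP gave them, the barrier in electronic energy above the separated molecules in the gas phase is 5.1 kcal/mol at B3LYP-D3(BJ)/def2-SVP, 6.2 kcal/mol at B3LYP-D3(BJ)/def2-TZVP, 11.4 kcal/mol at M06-2X/def2-TZVP and 11.1 kcal/mol at ωB97M-V/def2-TZVP. We can also measure each change against the level that produced the geometries. For the first comparison, in electronic energy in the gas phase, the change from B3LYP-D3(BJ)/def2-SVP to B3LYP-D3(BJ)/def2-TZVP//B3LYP-D3(BJ)/def2-SVP raises the barrier, counted from the separated molecules, by 1.1 kcal/mol. For the second, in electronic energy in the gas phase, the change from B3LYP-D3(BJ)/def2-SVP to M06-2X/def2-TZVP//B3LYP-D3(BJ)/def2-SVP raises the barrier, counted from the separated molecules, by 6.3 kcal/mol.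

Where does the step lead once the saddle point is passed?

The step ends in a -30.1 kcal/mol reaction energy at ωB97M-V/def2-TZVP//B3LYP-D3(BJ)/def2-SVP in the gas phase, in electronic energy, between the minima at the two ends of the path.

The calculation finds a -21.4 kcal/mol reaction energy at B3LYP-D3(BJ)/def2-SVP in the gas phase, in electronic energy, between the minima at the two ends of the path.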